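The diene `Br[C:3]([CH:8]=[CH2:5])=[CH2:6]` carries a bromine on C3, an inner carbon next to the methylene end C6; its other end, C5, bears no substituent and is joined to C8. The dienophile `C[C:4](C=O)=[CH2:7]` carries a methyl and a formyl group on C4, and its other end, C7, is an unsubstituted methylene. Two bonds form in every path, and a six-membered ring results. The fork lies in which end meets which. The meta pairing forms C5-C7 and C6-C4 and gives `C[C@@:4]1(C=O)[CH2:7][CH2:5][CH:8]=[C:3](Br)[CH2:6]1`. The para pairing forms C5-C4 and C6-C7 and gives `C[C@]1(C=O)CC=C(Br)CC1`. Each pairing comes as endo or exo: endo has the formyl group pointing towards the diene's two inner carbons, exo away from them.

The forecaster reasoned that the bromine on C3 would act as a weak lone-pair donor and would raise the electron density at C6. It reasoned that C6 should then bond to C7, the electron-poor unsubstituted carbon of the dienophile. The forecaster argued that the substituted carbon C4 should bond to C5 and avoid C6 beside the bromine. The forecaster expected that both meta paths would have barriers above both para paths. The forecaster thought that an endo formyl group would enjoy attractive contact with the diene. The forecaster expected that this endo effect would be smaller than the split between the pairings. The expected rising order of barriers would run endo para, exo para, endo meta and exo meta. Unless something else is named, an energy here is an electronic energy at ωB97M-V/def2-TZVP on geometries from B3LYP-D3(BJ)/def2-SVP in the gas phase and a barrier is counted from the separated molecules. The blind forecast that the barriers would rise in the order the endo para path, the exo para path, the endo meta path and the exo meta path stays open: the calculation does not settle it: in rising order of the barrier in electronic energy above the separated molecules at ωB97M-V/def2-TZVP//B3LYP-D3(BJ)/def2-SVP in the gas phase: the exo para path, 19.4 kcal/mol, and the endo para path, 19.7 kcal/mol, and the exo meta path, 19.7 kcal/mol, and the endo meta path, 20.1 kcal/mol, about the same.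

The two new bonds of each path can now be followed to the transition state. By bond order is meant the Wiberg bond order in the IAO basis, by charge the IAO charge, at B3LYP-D3(BJ)/def2-SVP. C5-C7 has covered 46% of the way to its product bond order at the transition state of the endo meta path, and C6-C4 has covered 21% of the way to its product bond order. The para pairing comes next: C5-C4 has covered 20% of the way to its product bond order at the transition state of the exo para path, and C6-C7 has covered 47% of the way to its product bond order. The exo partner of the opening path joins the same atoms: C5-C7 has covered 46% of the way to its product bond order at the transition state of the exo meta path, and C6-C4 has covered 23% of the way to its product bond order. The fourth path completes the set: C5-C4 has covered 18% of the way to its product bond order at the transition state of the endo para path, and C6-C7 has covered 46% of the way to its product bond order.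

Set side by side, the four barriers span a range of 0.7 kcal/mol between the lowest and the highest value of the barrier in electronic energy above the separated molecules at ωB97M-V/def2-TZVP//B3LYP-D3(BJ)/def2-SVP in the gas phase in the series. The barrier in electronic energy above the separated molecules at ωB97M-V/def2-TZVP//B3LYP-D3(BJ)/def2-SVP in the gas phase of the endo para path and that of the exo para path lie 0.3 kcal/mol apart, which counts as about the same. The exo para path and the endo para path lie too close to name a winner. The exo meta path stands beside them: the barrier in electronic energy above the separated molecules at ωB97M-V/def2-TZVP//B3LYP-D3(BJ)/def2-SVP in the gas phase of the exo para path and that of the exo meta path lie 0.3 kcal/mol apart, which counts as about the same. The barrier in electronic energy above the separated molecules at ωB97M-V/def2-TZVP//B3LYP-D3(BJ)/def2-SVP in the gas phase of the exo para path and that of the endo meta path lie 0.7 kcal/mol apart, which counts as about the same. For the products, in rising order of the reaction energy in electronic energy between the separate, relaxed molecules of the two sides at ωB97M-V/def2-TZVP//B3LYP-D3(BJ)/def2-SVP in the gas phase: the endo meta path, -44.8 kcal/mol, and the endo para path, -44.8 kcal/mol, and the exo meta path, -44.8 kcal/mol, and the exo para path, -44.8 kcal/mol, about the same.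

What then distinguishes the four transition states? One question is the balance between the two new bonds. At the transition state of the endo meta path, C5-C7 is further along than C6-C4, and C5-C7 is further along than C6-C4 at the transition state of the exo meta path. At the transition state of the exo para path, C5-C4 is less advanced than C6-C7, and at the transition state of the endo para path, C6-C7 is further along than C5-C4. The transition state is early in all four paths.

A further question is where the charge sits, beginning with the diene termini. In rising order of the charge on C5 at the transition state: the endo para path, -0.26 e, and the exo para path, -0.26 e, about the same; the endo meta path, -0.23 e, and the exo meta path, -0.23 e, about the same. In rising order of the charge on C6 at the transition state: the endo meta path, -0.28 e, and the exo meta path, -0.28 e, about the same; the endo para path, -0.25 e, and the exo para path, -0.25 e, about the same. On the dienophile carbons the calculation has a charge of -0.24 e on C7 at the transition state of the endo meta path and a charge of -0.03 e on C4. The para counterpart shows a charge of -0.23 e on C7 at the transition state of the exo para path and a charge of -0.03 e on C4.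

A second set of barriers remains for comparison, and it begins with a 12.8 kcal/mol barrier in electronic energy above the separated molecules at B3LYP-D3(BJ)/def2-SVP in the gas phase on the endo meta path. Beside it stands an 11.7 kcal/mol barrier in electronic energy above the separated molecules at B3LYP-D3(BJ)/def2-SVP in the gas phase on the exo para path. Next comes a 12.3 kcal/mol barrier in electronic energy above the separated molecules at B3LYP-D3(BJ)/def2-SVP in the gas phase on the exo meta path. The fourth value is a 12.1 kcal/mol barrier in electronic energy above the separated molecules at B3LYP-D3(BJ)/def2-SVP in the gas phase on the endo para path.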